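`C[Si](C)(C)[C:7](/[CH:6]=[CH:8]\[CH3:2])=[CH:1]\C`

I need H2-C1 to form and H2-C2 to break, and the step as drawn is `C[Si](C)(C)[C:7](/[CH:6]=[CH:8]\[CH3:2])=[CH:1]\C>>C[Si](C)(C)/[C:7](=[CH:6]/[CH:8]=[CH2:2])[CH2:1]C`. H2 starts on C2, the methyl carbon at the end of the chain. It has to reach C1, the carbon that carries the other methyl group. Between those two carbons stand C8, C6 and C7, and C7 holds the trimethylsilyl group. The drawn double bonds shift along that chain. C2-C8 rises to a double bond and C6-C7 rises to a double bond. C8-C6 drops to a single bond and C7-C1 drops to a single bond. As drawn, from left to right, this step is a [1,5]-sigmatropic hydrogen shift.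

I take the saddle point and the minima on both sides as optimised at B3LYP-D3(BJ)/def2-SVP. Every other level I use is a single point on those structures. So two questions are open. How high is the barrier at each level? How far does each number stand from the one at the level of the optimisation? The level is B3LYP-D3(BJ)/def2-SVP in the gas phase, the energies are given in electronic energy and a barrier is counted from the reactant at its lowest located minimum, unless something else is named.

I start at the saddle point as optimised, and the calculation gives a 33.6 kcal/mol barrier above the reactant at its lowest located minimum, in electronic energy at B3LYP-D3(BJ)/def2-SVP in the gas phase. The first single point returns a 36.1 kcal/mol barrier above the reactant at its lowest located minimum, in electronic energy at B3LYP/6-31G(d)//B3LYP-D3(BJ)/def2-SVP in the gas phase. Another functional on that same basis set brings a 37.3 kcal/mol barrier above the reactant at its lowest located minimum, in electronic energy at M06-2X/6-31G(d)//B3LYP-D3(BJ)/def2-SVP in the gas phase. The third single point changes both functional and basis set, and it lands on a 37.2 kcal/mol barrier above the reactant at its lowest located minimum, in electronic energy at ωB97X-D/6-311+G(d,p)//B3LYP-D3(BJ)/def2-SVP in the gas phase.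

Now the other end of the path. Where does the product stand against the reactant? The optimised minima carry a -1.7 kcal/mol reaction energy between the reactant and the product, each at its lowest located minimum, in electronic energy at B3LYP-D3(BJ)/def2-SVP in the gas phase. The first single point has a -1.9 kcal/mol reaction energy between the reactant and the product, each at its lowest located minimum, in electronic energy at B3LYP/6-31G(d)//B3LYP-D3(BJ)/def2-SVP in the gas phase. The second brings a -1.2 kcal/mol reaction energy between the reactant and the product, each at its lowest located minimum, in electronic energy at M06-2X/6-31G(d)//B3LYP-D3(BJ)/def2-SVP in the gas phase. The third ends at a -1.5 kcal/mol reaction energy between the reactant and the product, each at its lowest located minimum, in electronic energy at ωB97X-D/6-311+G(d,p)//B3LYP-D3(BJ)/def2-SVP in the gas phase.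

Back to the saddle point. I now set each single point beside the level of the optimisation, in the same order as before. In electronic energy in the gas phase, the change from B3LYP-D3(BJ)/def2-SVP to B3LYP/6-31G(d)//B3LYP-D3(BJ)/def2-SVP raises the barrier, counted from the reactant at its lowest located minimum, by 2.5 kcal/mol. Turning to the second single point, in electronic energy in the gas phase, the change from B3LYP-D3(BJ)/def2-SVP to M06-2X/6-31G(d)//B3LYP-D3(BJ)/def2-SVP raises the barrier, counted from the reactant at its lowest located minimum, by 3.7 kcal/mol. For the third, in electronic energy in the gas phase, the change from B3LYP-D3(BJ)/def2-SVP to ωB97X-D/6-311+G(d,p)//B3LYP-D3(BJ)/def2-SVP raises the barrier, counted from the reactant at its lowest located minimum, by 3.6 kcal/mol.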